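`C[C:3](=[O:5])/[CH:7]=[CH:1]\[O:9][CH:8]=O>>C/[C:3]([O:5][CH:8]=O)=[CH:7]/[CH:1]=[O:9]`

`C[C:3](=[O:5])/[CH:7]=[CH:1]\[O:9][C:8](=O)C(F)F>>C/[C:3]([O:5][C:8](=O)C(F)F)=[CH:7]/[CH:1]=[O:9]`

One class holds both reactions shown: taken from left to right as drawn, either one is a 1,5-shift of an acyl group between the two oxygens of an enol ester of a 1,3-dicarbonyl compound.

The single change between the two structures is the group on C8: the hydrogen member carries a hydrogen there, the difluoromethyl member a difluoromethyl group. On the left-hand side of each reaction stands the enol ester. C3 bears a methyl group and the carbonyl oxygen O5, and it is joined to C7. A double bond links C7 to C1, C1 carries O9, and O9 carries the acyl group built on C8. On the right-hand side stands an isomer with its acyl group on O5 and an aldehyde group made up of C1 and O9. For both members, O5-C8 forms and O9-C8 breaks. C3-C7 and C1-O9 each rise to a double bond, while O5-C3 and C7-C1 each drop to a single bond. On both sides of both reactions, the changed group stands directly on C8, an atom whose bonds change. O9 and O5 each lie one atom away from the group when bonded to C8, and C3, C7 and C1 lie further off.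

Reaction energies are ranked with their signs, the more negative being the lower, and not ranked at 1.0 kcal/mol or less apart; the same structures, those optimised at B3LYP-D3(BJ)/def2-SVP, are used at both levels; both reaction energies are defined alike: the difference between the reactant and the product, each at its lowest located minimum, with the left-hand side subtracted; what is compared throughout is the electronic reaction energy in the gas phase.

The hydrogen member's reaction energy at M06-2X/def2-TZVP amounts to 2.8 kcal/mol, the difluoromethyl member's to 1.3 kcal/mol; the difference comes to 1.5 kcal/mol, and the lower value belongs to the difluoromethyl member.

At ωB97M-V/def2-TZVP the reaction energy of the hydrogen member is 2.7 kcal/mol and that of the difluoromethyl member 1.0 kcal/mol: the difluoromethyl member is lower in reaction energy by 1.7 kcal/mol.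

The difference, the difluoromethyl member's reaction energy less the hydrogen member's, is what a formal exchange would cost or give: the difluoromethyl member's reaction forwards together with the hydrogen member's backwards.

The shifts from M06-2X/def2-TZVP to ωB97M-V/def2-TZVP are -0.1 kcal/mol (the hydrogen member) and -0.3 kcal/mol (the difluoromethyl member): the difference goes from -1.5 kcal/mol to -1.7 kcal/mol, a change of 0.2 kcal/mol.

For this class the count runs over 310 pairs, which draw on 234 reactions: the median shift of a reaction energy is 0.1 kcal/mol in size, the median change of a difference 0.2 kcal/mol; eight in ten differences change by 0.3 kcal/mol or less; a lower member can be named at M06-2X/def2-TZVP in 93 pairs: at ωB97M-V/def2-TZVP the same member is lower in 84, the other in none, and the call is too close in 9; this pair was itself counted.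

For a pair of the class that was not counted, carry the difference at M06-2X/def2-TZVP over unchanged; eight times out of ten the difference at ωB97M-V/def2-TZVP lies within 0.3 kcal/mol of that; of the 93 ranked pairs the ranking survives in 84; for a single reaction energy the median shift, 0.1 kcal/mol, is not above the 0.2 kcal/mol by which a difference changes; the 0.3 kcal/mol reflects how the differences scatter, not how accurate either level is.

Carried over unchanged, this pair's difference would be off by 0.2 kcal/mol, within the 0.3 kcal/mol allowed; and the difluoromethyl member keeps the lower reaction energy from M06-2X/def2-TZVP to ωB97M-V/def2-TZVP.

How often such an estimate holds was counted on some computed cases of the class; for further cases it may hold less often.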